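`C/[CH:4]=[CH:6]/Cl.N#Cc1cccc([C:10](=[O:8])[O:2][OH:1])c1`

Which quantity changes from member to member along with the barrier when four aromatic acids, differing only in the group on C10, each hand one oxygen atom to the same alkene?

All four members run one reaction, drawn here for the 3-cyanophenyl member: `C/[CH:4]=[CH:6]/Cl.N#Cc1cccc([C:10](=[O:8])[O:2][OH:1])c1>>C[C@@H:4]1[C@@H:6](Cl)[O:1]1.N#Cc1cccc([C:10]([OH:8])=[O:2])c1`. The alkene `C/[CH:4]=[CH:6]/Cl` carries a methyl group on C4 and a chlorine atom on C6, and a double bond joins these two carbons. The acid `N#Cc1cccc([C:10](=[O:8])[O:2][OH:1])c1` ends in the chain C10-O2-O1-H1, with O8 doubly bonded to C10. Reading across the arrow, C4-O1 and C6-O1 form, and H1-O8 forms as well. O1-H1 and O1-O2 break. That makes three bonds that form and two that break, all in one step. O1 leaves the acid and ends up bridging C4 and C6, and H1 moves from O1 to O8. One product, `C[C@H:4]1[O:1][C@@H:6]1Cl`, holds a three-membered ring of two carbons and one oxygen. The other product, `N#Cc1cccc([C:10](=[O:2])[OH:8])c1`, is a carboxylic acid. As drawn, C4-C6 drops to a single bond, C10-O8 drops to a single bond, and O2-C10 rises to a double bond.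

What differs between the members? The alkene is the same in all four, and so is the chain of reacting atoms. The group on C10 is always a benzene ring, joined to C10 through one ring carbon, and only the substituents on that ring vary. The 3-cyanophenyl member bears one cyano group meta to that ring carbon. In `O=C(OO)c1cccc([N+](=O)[O-])c1`, the 3-nitrophenyl member, one nitro group stands in the same place. In `O=C(OO)c1cc(F)cc(F)c1`, the 3,5-difluorophenyl member, two fluorine atoms occupy both meta places. In `O=C(OO)c1ccc(Cl)cc1`, the 4-chlorophenyl member, one chlorine atom stands para to the ring carbon. Three members therefore form a meta group, and the fourth stands alone as the para case. Every substituent sits on the ring, outside the chain of atoms whose bonds change.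

How high is the climb to the transition state in each member? Unless the sentence names something else, read every energy as electronic energy at ωB97M-V/def2-TZVP on geometries from B3LYP-D3(BJ)/def2-SVP in the gas phase and every barrier as measured from the separated molecules. Within the meta group, the barrier in electronic energy above the separated molecules at ωB97M-V/def2-TZVP//B3LYP-D3(BJ)/def2-SVP in the gas phase for the 3-cyanophenyl member, 23.1 kcal/mol, and that for the 3,5-difluorophenyl member, 23.6 kcal/mol, are about the same. For the remaining pair, the barrier in electronic energy above the separated molecules at ωB97M-V/def2-TZVP//B3LYP-D3(BJ)/def2-SVP in the gas phase for the 3-nitrophenyl member, 23.0 kcal/mol, is lower than that for the 4-chlorophenyl member, 24.5 kcal/mol. Across all four members the calculation places a range of 1.5 kcal/mol between the lowest and the highest value of the barrier in electronic energy above the separated molecules at ωB97M-V/def2-TZVP//B3LYP-D3(BJ)/def2-SVP in the gas phase in the series. Beside it stands a range of 1.5 kcal/mol between the lowest and the highest value of the barrier in electronic energy above the separated molecules at B3LYP-D3(BJ)/def2-SVP in the gas phase in the series.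

With the barriers in view, the candidates can be taken one at a time. The opening candidate is the energy of the whole reaction, from the separate reactants to the separate products. How do the four members line up on that quantity? In rising order of the reaction energy in electronic energy between the separate, relaxed molecules of the two sides at ωB97M-V/def2-TZVP//B3LYP-D3(BJ)/def2-SVP in the gas phase: the 3-nitrophenyl member, -53.3 kcal/mol, and the 3-cyanophenyl member, -53.2 kcal/mol, and the 3,5-difluorophenyl member, -53.0 kcal/mol, and the 4-chlorophenyl member, -52.6 kcal/mol, about the same.

The next candidates lie at the transition state itself, and they rest on bond orders. The bond orders are of Wiberg's kind, in the IAO basis, at B3LYP-D3(BJ)/def2-SVP. Where on the path does the transition state stand? The transition state is early in all four members. What share of the change in bonding has been made there? The several forming and breaking bonds have made 27% of their change in bond order on average at the transition state of the 3-cyanophenyl member, and the several forming and breaking bonds have made 28% of their change in bond order on average at the transition state of the 3,5-difluorophenyl member. For the remaining pair, the several forming and breaking bonds have made 27% of their change in bond order on average at the transition state of the 3-nitrophenyl member, and the several forming and breaking bonds have made 28% of their change in bond order on average at the transition state of the 4-chlorophenyl member.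

A mean can hide an uneven spread over the five drawn bonds, and the next quantity asks how evenly they change. The calculation finds a synchronicity of 0.70 at the transition state of the 3-cyanophenyl member and a synchronicity of 0.70 at the transition state of the 3,5-difluorophenyl member. Alongside these stand a synchronicity of 0.70 at the transition state of the 3-nitrophenyl member and a synchronicity of 0.71 at the transition state of the 4-chlorophenyl member.

One distance comes next: how far has the migrating hydrogen moved from the oxygen that carries it at the start? The optimised structures have an O1-H1 distance of 1.01 Å at the transition state of the 3-cyanophenyl member and an O1-H1 distance of 1.01 Å at the transition state of the 3,5-difluorophenyl member. The other two members have an O1-H1 distance of 1.01 Å at the transition state of the 3-nitrophenyl member and an O1-H1 distance of 1.02 Å at the transition state of the 4-chlorophenyl member.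

The bond that carries the oxygen away from the acid is O1-O2, and each member can be read on it in turn. O1-O2 has made 48% of its change in bond order at the transition state of the 3-cyanophenyl member, and O1-O2 has made 48% of its change in bond order at the transition state of the 3,5-difluorophenyl member. Likewise, O1-O2 has made 48% of its change in bond order at the transition state of the 3-nitrophenyl member, and O1-O2 has made 49% of its change in bond order at the transition state of the 4-chlorophenyl member.

Inside a single member, the bonds can also be set against one another. The 4-chlorophenyl member, the para case, is read here bond by bond. What about the two new bonds to the alkene carbons? C4-O1 has made 41% of its change in bond order, and C6-O1 has made 27% of its change in bond order. And the two bonds at the moving hydrogen? H1-O8 has made 15% of its change in bond order, and O1-H1 has made 11% of its change in bond order. How does the breaking peroxide bond stand against the new bond at C6? O1-O2 is further along than C6-O1 at the transition state of the 4-chlorophenyl member. The same question at the hydrogen, put to the 3-cyanophenyl member of the meta group, has this answer: at the transition state of the 3-cyanophenyl member, O1-H1 is less advanced than O1-O2.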